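`CC(=O)[CH:1]=[N+:7]=[N-:3].C[Si](C)(C)OC[C:4]#[CH:6]`

The bonds we have to make are C1-C6 and N3-C4, and we write them straight into the reaction: `CC(=O)[CH:1]=[N+:7]=[N-:3].C[Si](C)(C)OC[C:4]#[CH:6]>>CC(=O)[C@H:1]1[N:7]=[N:3][C:4](CO[Si](C)(C)C)=[CH:6]1`. Nothing on the right of that arrow is drawn as broken; what we see there is a new arrangement of multiple bonds. Let us read the left side slowly. In the diazo partner, C1 carries one hydrogen and the acetyl group, and it is drawn doubly bonded to N7. N7 bears a formal plus charge and is doubly bonded in turn to N3, which bears a formal minus charge. In the other partner, C6 is the terminal carbon with its hydrogen, and C4 carries a methylene group that leads through an oxygen to the trimethylsilyl group. C6-C4 is drawn as a triple bond.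

Now the right side. C1 is joined to C6 and N3 to C4, so a ring closes, and counting round it we pass C1, N7, N3, C4 and C6: five atoms. C1-N7 drops to a single bond. C6-C4 is drawn as a double bond there, and N7-N3 is drawn double on both sides of the arrow. The formal charges are gone, and C1 is now a stereocentre carrying its hydrogen and the acetyl group.

The step drawn here, read from left to right, is a 1,3-dipolar cycloaddition of a diazo compound to an alkyne.

Our eyes stay on C1-C6 and N3-C4 along the path, and two conventions go on the corner of the board. Unless something else is named, barriers are counted from the complex of the two partners and given in electronic energy, in the gas phase, at B3LYP-D3(BJ)/def2-SVP. The charges are IAO charges and the bond orders are of Wiberg's kind, in the IAO basis.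

We put a finger on C1 and C6, and on N3 and C4: 26% of the way along the stretch of the path in which the bonds change, the electronic energy at B3LYP-D3(BJ)/def2-SVP in the gas phase lies 18.4 kcal/mol above the complex of the two partners; C1-C6 measures 2.27 Å (bond order 0.24), N3-C4 measures 2.35 Å (0.20).

Where does the transition state lie? The transition state lies at 32% of the stretch of the path in which the bonds change.

How high is the barrier? The saddle point carries a barrier of 19.0 kcal/mol at B3LYP-D3(BJ)/def2-SVP in the gas phase, in electronic energy, above the complex of the two partners. Beside that value we set a barrier of 21.1 kcal/mol at ωB97M-V/def2-TZVP//B3LYP-D3(BJ)/def2-SVP in the gas phase, in electronic energy, above the complex of the two partners.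

How far have the two forming bonds come at the transition state? The two forming bonds have made 28% of their change in bond order at the transition state, on average: by that measure (under 40% early, over 60% late) it is early; where it lies on the way, in per cent of the stretch, is another measure.

At the transition state the reacting atoms form a ring of five atoms, and the carbonyl group on C1 is s-trans, its oxygen on the side of its bond to C1 away from the double bond C1-N7. The path has a single stage.

On the descent we come back to C1-C6 and N3-C4: 76% of the way along the stretch of the path in which the bonds change, the electronic energy at B3LYP-D3(BJ)/def2-SVP in the gas phase lies 12.2 kcal/mol below the complex of the two partners; C1-C6 measures 1.64 Å (bond order 0.91), N3-C4 measures 1.86 Å (0.77).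

At 76% of that stretch the path is not yet at its end: the energy there lies 29.9 kcal/mol above the minimum at the product end of the path. The calculation gives a -42.1 kcal/mol reaction energy at B3LYP-D3(BJ)/def2-SVP in the gas phase, in electronic energy, between the minima at the two ends of the path.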